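Let us put on the board what the forecaster saw, and nothing beyond it: `c1ccc(Oc2cccc[c:8]2[N+:2]#[C-:5])cc1>>c1ccc(Oc2cccc[c:8]2[C:5]#[N:2])cc1`. As drawn, from left to right, this step is a rearrangement of an isocyanide to a nitrile. The forecaster thought of C8 moving across from N2 to C5 along the triple bond. We can read the rest off the drawing. On the left, N2 carries a formal positive charge and C5 a formal negative one, and C5 is bonded to N2 alone. On the right, C5 is bonded to C8, and the triple bond between C5 and N2 is still there. C8 is a ring carbon, and its neighbour in the same ring bears the oxygen that links to the second ring. Two bonds change: C8-C5 forms and C8-N2 breaks.

Let us follow the forecaster's reasoning slowly. The forecaster pictured C8 bridging both atoms of the fragment at the saddle point. It reasoned that the climb would have to pay for a largely broken bond to nitrogen and an only partly formed new bond. It expected the triple bond to be bent sideways as well. The forecaster argued that a ring carbon should ease the bridged arrangement somewhat, since the ring pi system could interact with the fragment. The forecaster expected the aryloxy group to push a little electron density toward C8. That push should help C8 hold the partial positive character it would acquire as C8-N2 weakened. Both effects should trim the barrier somewhat. The forecaster reasoned that a cyclic shift would force both bonds to be partial at once, and it expected a central transition state. It expected C8-N2 to be stretched and C8-C5 to be longer than C8-N2 at that point.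

Now we turn to the calculation, and to the height of the climb. To fix our terms, energies are given in electronic energy at M06-2X/def2-TZVP//B3LYP-D3(BJ)/def2-SVP in the gas phase, unless something else is named, and a barrier is counted from the minimum at the reactant end of the path. The path has a single stage. For this step the calculation finds a barrier in electronic energy above the minimum at the reactant end of the path at M06-2X/def2-TZVP//B3LYP-D3(BJ)/def2-SVP in the gas phase that comes to 37.4 kcal/mol. The blind forecast of 37.0 kcal/mol for the barrier in electronic energy above the minimum at the reactant end of the path at M06-2X/def2-TZVP//B3LYP-D3(BJ)/def2-SVP in the gas phase came out 0.4 kcal/mol too low, which counts as a hit. Across the step we then have a reaction energy in electronic energy between the minima at the two ends of the path at M06-2X/def2-TZVP//B3LYP-D3(BJ)/def2-SVP in the gas phase that comes to -20.2 kcal/mol.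

Next come the two bonds at stake, beginning with the one to nitrogen. The breaking bond shows C8-N2 measuring 1.38 Å at the reactant end of the path, then C8-N2 measuring 1.79 Å at the transition state. The forecast of 1.82 Å for C8-N2 came out 0.03 Å too long, which counts as a hit. For the new bond the optimised structures have C8-C5 measuring 1.43 Å at the product end of the path and C8-C5 measuring 1.61 Å at the transition state. The forecast of 1.90 Å for C8-C5 came out 0.29 Å too long.

A second convention comes in: the charges are IAO charges and the bond orders are of Wiberg's kind, in the IAO basis, at B3LYP-D3(BJ)/def2-SVP. How far have the two bonds come? In the calculation we meet C8-C5 with a bond order of 0.72 at the transition state and C8-N2 with a bond order of 0.44. C8-C5 has covered 65% of the way to its product bond order, and C8-N2 has covered 61% of the way to its product bond order. On average the two forming and breaking bonds stand at 63% of their change in bond order. The blind forecast that the transition state would be central does not hold: the transition state is late.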